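In `[H]/N=[c:8]1/o[c:7](C)[cH:3][n:9]1C>>[H]/N=[C:8]1/O[C:7]1(C)/[CH:3]=[N:9]/C`, the bond C8-C7 has to form and the bond N9-C8 has to break. The drawn reactant is a five-membered ring of C8, the ring oxygen, C7, C3 and N9. C8 carries the exocyclic nitrogen, and C7 and N9 each carry a methyl group. In the drawn product, C8, the oxygen and C7 close a three-membered ring, and C7 also carries a side chain that runs through C3 to N9. N9-C3 rises to a double bond, and C7-C3 drops to a single bond. The saddle point and the minima on both sides were optimised at B3LYP-D3(BJ)/def2-SVP. At the saddle point, the reacting atoms C8, C7, C3 and N9 form a ring of four atoms. Every other level here is a single point on those geometries. How high is the barrier to this rearrangement, what is the reaction energy, and how far do these figures differ from level to level?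

Unless something else is named, an energy here is an electronic energy at B3LYP-D3(BJ)/def2-SVP in the gas phase, and a barrier is counted from the minimum at the reactant end of the path. For the level of the optimisation, the calculation gives an 80.2 kcal/mol barrier in electronic energy above the minimum at the reactant end of the path at B3LYP-D3(BJ)/def2-SVP in the gas phase. Beside this barrier stands a 40.3 kcal/mol reaction energy in electronic energy between the minima at the two ends of the path at B3LYP-D3(BJ)/def2-SVP in the gas phase.

The next single point keeps the basis set of the optimisation and returns a 79.6 kcal/mol barrier in electronic energy above the minimum at the reactant end of the path at B3LYP/def2-SVP//B3LYP-D3(BJ)/def2-SVP in the gas phase. The two ends of the path are then separated by a 39.4 kcal/mol reaction energy in electronic energy between the minima at the two ends of the path at B3LYP/def2-SVP//B3LYP-D3(BJ)/def2-SVP in the gas phase. In electronic energy in the gas phase, the change from B3LYP-D3(BJ)/def2-SVP to B3LYP/def2-SVP//B3LYP-D3(BJ)/def2-SVP moves the barrier, counted from the minimum at the reactant end of the path, by 0.7 kcal/mol, which counts as about the same.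

The two remaining levels share a second basis set. One of them returns an 83.8 kcal/mol barrier in electronic energy above the minimum at the reactant end of the path at M06-2X/def2-TZVP//B3LYP-D3(BJ)/def2-SVP in the gas phase. Its counterpart for the ends of the path is a 38.4 kcal/mol reaction energy in electronic energy between the minima at the two ends of the path at M06-2X/def2-TZVP//B3LYP-D3(BJ)/def2-SVP in the gas phase. In electronic energy in the gas phase, the change from B3LYP-D3(BJ)/def2-SVP to M06-2X/def2-TZVP//B3LYP-D3(BJ)/def2-SVP raises the barrier, counted from the minimum at the reactant end of the path, by 3.5 kcal/mol.

The last level returns an 82.6 kcal/mol barrier in electronic energy above the minimum at the reactant end of the path at ωB97M-V/def2-TZVP//B3LYP-D3(BJ)/def2-SVP in the gas phase. For the ends of the path, it gives a 37.1 kcal/mol reaction energy in electronic energy between the minima at the two ends of the path at ωB97M-V/def2-TZVP//B3LYP-D3(BJ)/def2-SVP in the gas phase. In electronic energy in the gas phase, the change from B3LYP-D3(BJ)/def2-SVP to ωB97M-V/def2-TZVP//B3LYP-D3(BJ)/def2-SVP raises the barrier, counted from the minimum at the reactant end of the path, by 2.3 kcal/mol.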